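Two bonds have to be made in `CC(C)C[C:3]#[N+:6][CH2-:5].CN(C)[C:8]#[N:2]>>CC(C)C[C:3]1=[N:6][CH2:5][N:2]=[C:8]1N(C)C`: C3-C8 and C5-N2. What has to be broken? Every link between atoms on the left survives on the right, and C8-N2 and C3-N6, drawn triple on the left, are drawn double in the product. As drawn, from left to right, this step is a 1,3-dipolar cycloaddition of a nitrile ylide to a cyano group. Partner A is `[CH2-:5][N+:6]#[C:3]CC(C)C`, which bears C3, C5 and N6, and partner B is `CN(C)[C:8]#[N:2]`, which bears N2 and C8.

What sits on the reacting atoms? C3 carries an isobutyl group, C5 is a bare methylene end with its two hydrogens, C8 carries the dimethylamino group, and N2 is a terminal nitrogen with nothing else attached. The product is a five-membered ring.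

Before any height is accepted, several things have to be known: what the geometry looks like at the top of the path, how much of each new bond exists there, which partner gives electrons, and what the bending costs. Begin with the geometry. The optimised saddle point has 2.20 Å for C3-C8 and 2.51 Å for C5-N2 at the transition state. For comparison, the finished ring has a C3-C8 distance of 1.51 Å at the product end of the path and a C5-N2 distance of 1.44 Å.

How much bond is there at those distances? Charges are IAO charges and bond orders are Wiberg bond orders in the IAO basis, at B3LYP-D3(BJ)/def2-SVP. The bond order of C5-N2 at the transition state, 0.19, is smaller than that of C3-C8, 0.30. C3-C8 stands at 29% of its change in bond order at the transition state, and C5-N2 stands at 18% of its change in bond order. And the bonds already present? The same structure carries a bond order of 2.48 for C8-N2 and a bond order of 1.56 for C5-N6. Where does this put the saddle point between the two ends? On average the two forming bonds stand at 24% of their change in bond order, and this is an early transition state. How many stages does the path have? The path runs in one stage.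

Which way do the electrons go? Partner A has given up 0.21 e of charge at the transition state, and partner B has taken up 0.21 e of charge at the transition state. One atom can be checked directly: N2 shows a charge of -0.33 e on N2 at the reactant end of the path and a charge of -0.40 e on N2 at the transition state. Do the frontier orbitals of the separate partners single out a direction? The gap from the HOMO of partner A to the LUMO of partner B at B3LYP-D3(BJ)/def2-SVP, 6.3 eV, and the gap from the HOMO of partner B to the LUMO of partner A at B3LYP-D3(BJ)/def2-SVP, 6.5 eV, are about the same.

What does it cost to bend each partner into shape? Unless something else is named, an energy here is an electronic energy at ωB97M-V/def2-TZVP on geometries from B3LYP-D3(BJ)/def2-SVP in the gas phase and a barrier is counted from the separated molecules. The electronic distortion energy of partner A at B3LYP-D3(BJ)/def2-SVP in the gas phase, 10.9 kcal/mol, is smaller than that of partner B, 12.3 kcal/mol. Against that cost stands an electronic interaction energy of -18.0 kcal/mol between the two distorted partners at the transition state at B3LYP-D3(BJ)/def2-SVP in the gas phase.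

Only now comes the question of height. How high is the step? The calculation gives a 7.3 kcal/mol barrier in electronic energy above the separated molecules at ωB97M-V/def2-TZVP//B3LYP-D3(BJ)/def2-SVP in the gas phase. And where does the step end? The ring lies at a -72.7 kcal/mol reaction energy in electronic energy between the separate, relaxed molecules of the two sides at ωB97M-V/def2-TZVP//B3LYP-D3(BJ)/def2-SVP in the gas phase.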